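Look at the drawing and name what sits on the reacting atoms: in `C[CH:4](C)[NH:2][CH2:6]O>>C[C-:4](C)/[NH+:2]=[CH:6]/O.[H][H]` one nitrogen, N2, stands between two carbons, where C4 carries two methyl groups and one hydrogen, H4, and C6 carries a hydroxyl group and two hydrogens, one of them named H6. A hydrogen-hydrogen bond forms, two carbon-hydrogen bonds break and a carbon-nitrogen single bond becomes a double bond: this step and the other members of its class, steps that start from one molecule, taken from two public data sets and computed anew, share this pattern of bonds. In the steps of one class the same bonds change and the same ones share an atom; the members have at most 7 non-hydrogen atoms.

What is the reactant, then? You have one neutral molecule, an open chain with no formal charge, and N2 bears a hydrogen of its own. Which hydrogens take part? You want H4 on C4 and H6 on C6, one from each carbon beside N2. C4-H4 breaks and C6-H6 breaks. H4-H6 forms, and that bond is the hydrogen molecule on the right of the arrow. At the saddle point the reacting atoms form a ring of five: C4, N2, C6, H6 and H4. And what is new in the other product? C6-N2 rises to a double bond. C6 now bears the hydroxyl group and one hydrogen. N2 carries a formal positive charge. C4, with its two methyl groups and no hydrogen, carries a formal negative charge, and you can see that the two charges stand on neighbouring atoms.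

In this class one molecule passes through the saddle point; its barriers here are measured from the minimum at the reactant end of the path, at B3LYP-D3(BJ)/def2-SVP, gas phase, on that level's own geometries and harmonic frequencies. Vibrations keep half a quantum each even at absolute zero: the zero-point energy; its change on the way to the saddle point goes into the barrier. With zero-point energy the barrier of this step reads 61.1 kcal/mol, in electronic energy 67.2 kcal/mol: they differ by the correction, -6.1 kcal/mol. 40 of this class's steps give a median correction of -6.0 kcal/mol; their middle four fifths span -6.4 kcal/mol to -5.3 kcal/mol; the step told here lies inside that range. With 6.0 kcal/mol taken off, the electronic barrier met the barrier with zero-point energy within 0.7 kcal/mol in at least four of five counted steps; the same serves for a further step of the class. 67.2 kcal/mol less 6.0 kcal/mol leaves 61.2 kcal/mol; computed: 61.1 kcal/mol; the gap, 0.1 kcal/mol, lies inside the margin.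

How often such an estimate holds was counted on some computed cases of the class; for further cases it may hold less often.

With the geometries unchanged, a better level, ωB97M-V/def2-TZVP, gives this step an electronic barrier of 77.0 kcal/mol.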